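The bonds to be made and broken are read off the reaction as drawn, `CC[N:8]=[N+:5]=[N-:4].FC(F)(F)[C:9]#[N:6]>>CC[n:8]1[n:5][n:4][n:6][c:9]1C(F)(F)F`. The step drawn here, read from left to right, is a 1,3-dipolar cycloaddition of an organic azide to a cyano group. N8-C9 and N4-N6 are the two new bonds on the product side, and no pair of atoms joined on the left stands apart on the right. The left side holds two molecules. Ethyl azide, `CC[N:8]=[N+:5]=[N-:4]`, has an open chain of three nitrogens: N8 bears the ethyl group and a double bond to N5, N5 carries a formal positive charge, and the terminal atom N4 carries a formal negative charge. N5-N4 is drawn as a double bond. Trifluoroacetonitrile, `[N:6]#[C:9]C(F)(F)F`, has the trifluoromethyl group on C9, and C9-N6 is drawn as a triple bond that ends at N6. The right side is one molecule, `CC[n:8]1[n:5][n:4][n:6][c:9]1C(F)(F)F`, a tetrazole, whose five-membered ring contains four nitrogens and one carbon. The atoms of that ring run N8, N5, N4, N6, C9, and the sequence closes back at N8. The ethyl group stands on N8 and the trifluoromethyl group on C9, so these two substituents sit on neighbouring ring atoms. N4 and N6 bear no substituent, and the product is drawn with no formal charges. Reaction energies are differences between the separate, relaxed molecules of the two sides; the two levels differ in how the energy is computed, not in the structures: the geometries are those of B3LYP-D3(BJ)/def2-SVP; electronic energies in the gas phase are used throughout. The reaction energy of this step is -35.4 kcal/mol at B3LYP/def2-SVP, -40.6 kcal/mol at B3LYP-D3(BJ)/def2-SVP, a shift of -5.2 kcal/mol. Over 31 counted steps of this class, the shift has a median of -6.8 kcal/mol, eight of ten from -8.5 kcal/mol to -5.7 kcal/mol; among those counted, this step lies over that span. For a further step in this class, the estimate of the reaction energy at B3LYP-D3(BJ)/def2-SVP is the value at B3LYP/def2-SVP less 6.8 kcal/mol; 1.7 kcal/mol is the margin, that span's farthest reach from its median; such a margin covers the move from one level to the other and says nothing of the error left at the second. Applied to this step, the rule turns -35.4 kcal/mol into -42.2 kcal/mol (less 6.8 kcal/mol); at B3LYP-D3(BJ)/def2-SVP the calculation gives -40.6 kcal/mol, a gap of 1.6 kcal/mol, inside the margin; if the 6.8 kcal/mol is left out, the gap comes to 5.2 kcal/mol; a step beyond the span's end nearer the median can still lie inside the margin, which is the span's longer side.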